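The bonds to be made and broken carry their atom labels in the reaction `C=[C:5]([NH:2][C:1]#N)[N:7](C)N>>C[N:7](N)[C:1]#N.C=[C:5]=[NH:2]`. A carbon-nitrogen bond forms, two carbon-nitrogen bonds break and a carbon-nitrogen single bond becomes a double bond: this step and the other members of its class, steps that start from one molecule, taken from a public data set and computed anew, share this pattern of bonds. The class takes in which changing bonds share an atom and leaves out all else in a structure; in size the members go up to 10 non-hydrogen atoms. N7-C1 is the new bond, joining the nitrogen N7 to the cyano carbon C1. N2-C1 and N7-C5 break, and N2-C5 rises to a double bond. The reactant `C=[C:5]([NH:2][C:1]#N)[N:7](C)N` is one open-chain molecule built on C5, which carries a methylene group through a carbon-carbon double bond and is singly bonded to two nitrogen atoms. One of these, N2, bears one hydrogen and the cyano group, attached through C1, whose triple bond runs to a terminal nitrogen. The other, N7, bears a methyl group and an amino group. At the saddle point the reacting atoms N7, C1, N2 and C5 form a ring of four atoms. The step gives two molecules: `C[N:7](N)[C:1]#N`, in which N7 now bears the cyano group beside its methyl and amino groups, and `C=[C:5]=[NH:2]`, a ketenimine, in which C5 stands doubly bonded to the methylene carbon and to N2. Barriers from the minimum at the reactant end of the path, in electronic energy, in the gas phase, on geometries optimised at B3LYP-D3(BJ)/def2-SVP. Between B3LYP/def2-SVP and B3LYP-D3(BJ)/def2-SVP this step's barrier moves by -1.6 kcal/mol: from 63.4 kcal/mol to 61.8 kcal/mol. For that change the class's median is -0.7 kcal/mol over 162 steps computed alike; eight of ten lie between -1.6 kcal/mol and +0.2 kcal/mol; this step lies at the lower edge of that span. A median move of -0.7 kcal/mol is less than the scatter around it: the allowance counts for more than the median; take the barrier at B3LYP/def2-SVP of a next step computed alike and add the median of its class; the barrier at B3LYP-D3(BJ)/def2-SVP should lie within 0.9 kcal/mol of that: in the class itself that held for eight of ten or more of the steps. With nothing added this step's barriers at B3LYP/def2-SVP and at B3LYP-D3(BJ)/def2-SVP lie 1.6 kcal/mol apart; the class's median added gives a sum of 62.7 kcal/mol, 0.9 kcal/mol away: within the allowance. This step is one of the 162 steps counted.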